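Start with what is on the page. The diazo compound is `COC(=O)[CH:9]=[N+:5]=[N-:2]`: C9 carries the ester group and one hydrogen, and from C9 the chain runs on to N5, which has the positive formal charge, and then to N2, which has the negative one. The other partner is the terminal alkyne `[CH:6]#[C:7]Cc1ccc(F)cc1`. C6 is the end carbon and carries one hydrogen. C7 is the inner carbon, and it carries a methylene group, which links it to a benzene ring with a fluorine opposite that link. So the ester group sits right on one reacting carbon and the methylene group right on another, while N2 carries no group at all and C6 only its hydrogen.

Here is the step as drawn: `COC(=O)[CH:9]=[N+:5]=[N-:2].Fc1ccc(C[C:7]#[CH:6])cc1>>COC(=O)[C@H:9]1[N:5]=[N:2][CH:6]=[C:7]1Cc1ccc(F)cc1`. The step drawn here, read from left to right, is a 1,3-dipolar cycloaddition of a diazo compound to an alkyne. C9 and C7 become bonded, and so do N2 and C6, so two bonds form, C9-C7 and N2-C6. The product has a five-membered ring with two nitrogens side by side. The ester group stays on C9 and the methylene group on C7. C9-N5 drops to a single bond, and C7-C6, a triple bond on the left of the drawing, is a double bond in the product.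

Now for what the calculation has to tell about the way there. The path runs in one stage. Energies are given in electronic energy at B3LYP-D3(BJ)/def2-SVP in the gas phase and a barrier is counted from the complex of the two partners, unless something else is named. By bond order is meant the Wiberg bond order in the IAO basis. Two pairs of atoms need watching along the path: C9 with C7, and N2 with C6. 3% into the stretch of the path in which the bonds change, the electronic energy at B3LYP-D3(BJ)/def2-SVP in the gas phase stands at 13.0 kcal/mol above the complex of the two partners; C9-C7 is 2.61 Å long (bond order 0.06), N2-C6 is 2.50 Å long (0.07).

With C9-C7 and N2-C6 as the bonds to watch, where does the transition state lie? The transition state lies at 35% of the stretch of the path in which the bonds change. How high is the barrier to closing C9-C7 and N2-C6? The calculation puts it at a 22.5 kcal/mol barrier at B3LYP-D3(BJ)/def2-SVP in the gas phase, in electronic energy, above the complex of the two partners, and beside it stands a 25.8 kcal/mol barrier at ωB97M-V/def2-TZVP//B3LYP-D3(BJ)/def2-SVP in the gas phase, in electronic energy, above the complex of the two partners. And how far have C9-C7 and N2-C6 come at that transition state? The two forming bonds have made 29% of their change in bond order at the transition state, on average: by that measure (under 40% early, over 60% late) it is early; where it lies on the way, in per cent of the stretch, is another measure.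

Back to the same pairs of atoms, C9 with C7 and N2 with C6, on the far side of the transition state. 52% into the stretch of the path in which the bonds change, the electronic energy at B3LYP-D3(BJ)/def2-SVP in the gas phase stands at 17.3 kcal/mol above the complex of the two partners; C9-C7 is 2.06 Å long (bond order 0.54), N2-C6 is 2.03 Å long (0.55). The path goes on beyond the point at 52% of that stretch: the energy there is still 55.4 kcal/mol above the minimum at the product end of the path. The calculation gives a -38.1 kcal/mol reaction energy at B3LYP-D3(BJ)/def2-SVP in the gas phase, in electronic energy, between the minima at the two ends of the path.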